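Question: given only the drawn structures of the step `[H]/N=[C:6]1/C[C:8](N)([C:9](N)=O)[O:1]1>>[H]/N=[C:6](/C[C:8](N)=[O:1])[C:9](N)=O`, how high is the barrier, how long are the bonds of the migrating carbon at the saddle point, and where between reactant and product does the saddle point stand?

The forecaster could see the two structures, the list of bonds that change, and the method; it could see no energy, no length and no bond order. The reactant is `[H]/N=[C:6]1/C[C:8](N)([C:9](N)=O)[O:1]1`, a four-membered ring made of O1, C6, a methylene carbon and C8. C8 carries an amino group and the carboxamide carbon C9, and C6 carries the imino nitrogen. The product is the open chain `[H]/N=[C:6](/C[C:8](N)=[O:1])[C:9](N)=O`. Between the two pictures C9-C8 breaks, C6-O1 breaks and C9-C6 forms, while C8-O1 rises to a double bond. The reacting atoms C9, C8, O1 and C6 form a ring of four at the saddle point.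

The forecaster reasoned that the carboxamide group would have to shift from C8 to C6 while O1 gives up C6 and builds a carbonyl group at C8. It thought that C6 should be a poor receiver for the incoming carbon. The forecaster argued that both cleavages and the new bond would have to run as one event through a tight four-centre array. It reasoned that the amino group on C8, the amide growing there and the imino nitrogen might give some help, but it expected none of them to make the shift cheap. From this the forecaster concluded that the barrier should be high. For the geometry, the forecaster pictured C9 roughly equidistant from C8 and C6, and it expected the old bond to be stretched and the new one to be somewhat longer than the old. The forecaster judged that bond making and bond breaking would be about equally advanced and that the product would be of like stability, so it expected a central transition state.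

Now the calculation, geometry before energy. The saddle point shows lengths of 2.42 Å for C9-C8 and 1.66 Å for C6-O1 and 2.38 Å for C9-C6 at the transition state. For what comes next, by bond order is meant the Wiberg bond order in the IAO basis, by charge the IAO charge, at B3LYP-D3(BJ)/def2-SVP on the data set's geometries. Around the migrating carbon the calculation gives a bond order of 0.16 for C9-C8 at the transition state and a bond order of 0.22 for C9-C6. On the oxygen side it gives a bond order of 0.60 for C6-O1 and a bond order of 1.21 for C8-O1. On how far each has come: C9-C8 stands at 83% of its change in bond order, and C9-C6 stands at 24% of its change in bond order. For the ring bond to oxygen, C6-O1 stands at 42% of its change in bond order. By this measure bond breaking is ahead of bond making, whereas the forecaster had expected the two to be about equally advanced. Over all of them, the three forming and breaking bonds have made 50% of their change in bond order on average. The charges found on the migrating carbon and on the oxygen are a charge of 0.12 e on C9 and a charge of -0.41 e on O1.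

The question of height needs a convention: energies are given in electronic energy at B3LYP-D3/TZVP in the gas phase, unless something else is named, and a barrier is counted from the reactant as the data set optimised it on its own. The RGD1 data set reports no path followed from this saddle point at a DFT level; it assigned the saddle point to this reaction with a trained classifier; the energies, at B3LYP-D3/TZVP, are the set's own, and the bond orders and charges are ours, at B3LYP-D3(BJ)/def2-SVP on the set's geometries. The data set lists this step in the opposite direction: the side told here as the reactant is the one that it lists as the product, and the barrier told here is counted from the data set's own energies of the saddle point and of that side. For the shift the calculation gives a 78.8 kcal/mol barrier in electronic energy at B3LYP-D3/TZVP in the gas phase (above the reactant as the data set optimised it on its own). Between the two sides it gives a reaction energy of -31.2 kcal/mol in electronic energy at B3LYP-D3/TZVP in the gas phase (between the molecules of the two sides, each as the data set optimised it on its own). At this level the product is more stable than the reactant, whereas the forecaster had expected like stability. The way back has a reverse barrier in electronic energy at B3LYP-D3/TZVP in the gas phase (above the product as the data set optimised it on its own) that comes to 109.9 kcal/mol.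

The verdicts, item by item. On the barrier: the blind forecast of 40.0 kcal/mol for the barrier in electronic energy at B3LYP-D3/TZVP in the gas phase (above the reactant as the data set optimised it on its own) came out 38.8 kcal/mol too low. On the breaking bond of C9: the blind forecast of 2.00 Å for C9-C8 at the transition state came out 0.42 Å too short. On the forming bond of C9: the forecast of 2.10 Å for C9-C6 came out 0.28 Å too short. On the place of the saddle point: the blind forecast that the transition state would be central holds: the transition state is central.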